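`F[C:6]([CH:2]=[CH2:5])=[CH2:7].O=C1C=C(F)C(=O)[CH:1]=[CH:4]1`

Let us start with the bonds on the board. C5-C1 forms and C7-C4 forms; those are the two new bonds. Inside the diene, C5-C2 drops to a single bond, C6-C7 drops to a single bond, and C2-C6 rises to a double bond. On the other partner, C1-C4 drops to a single bond. The diene is `[CH2:5]=[CH:2][C:6](=[CH2:7])F`, with fluorine on C6, and the quinone is `O=C1C=CC(=O)C(F)=C1`, which reacts at the ring double bond that carries no fluorine. With labels the whole step is `F[C:6]([CH:2]=[CH2:5])=[CH2:7].O=C1C=C(F)C(=O)[CH:1]=[CH:4]1>>O=C1C=C(F)C(=O)[C@@H:1]2[CH2:5][CH:2]=[C:6](F)[CH2:7][C@H:4]12`. At the transition state the reacting atoms form a ring of six, and the approach is endo.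

Now we want a height for this saddle point. How high is it, and from where do we count? What happens to the number when we keep the geometries and change the level? What does a continuum solvent do to it?

We write down our convention at this point: unless something else is named, an energy here is an electronic energy at ωB97M-V/def2-TZVP on geometries from B3LYP-D3(BJ)/def2-SVP in the gas phase, and a barrier is counted from the separated molecules. For this saddle point we then write a barrier of 14.5 kcal/mol in electronic energy above the separated molecules at ωB97M-V/def2-TZVP//B3LYP-D3(BJ)/def2-SVP in the gas phase.

The starting point of the count comes next. The two molecules form a complex before they react, and that complex is a zero of its own. From there the same saddle point has a barrier of 17.6 kcal/mol in electronic energy above the complex of the two partners at ωB97M-V/def2-TZVP//B3LYP-D3(BJ)/def2-SVP in the gas phase. How far apart do the two zeros lie? In the calculation, counted from the complex of the two partners the barrier in electronic energy at B3LYP-D3(BJ)/def2-SVP in the gas phase is 5.1 kcal/mol higher than counted from the separated molecules. The depth of the complex is no sharp number here: in a double-zeta basis close partners borrow each other's basis functions, and that lowers both the complex and the transition state by a few kcal/mol against the separated molecules.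

Next we hold every geometry fixed and go through the levels. Side by side, with the saddle point and the minima on both sides kept as optimised at B3LYP-D3(BJ)/def2-SVP, the barrier in electronic energy above the separated molecules in the gas phase comes to 7.8 kcal/mol at B3LYP-D3(BJ)/def2-SVP, 7.4 kcal/mol at B3LYP-D3(BJ)/6-31G(d), 11.6 kcal/mol at B3LYP-D3(BJ)/def2-TZVP, 10.6 kcal/mol at M06-2X/6-31G(d) and 14.5 kcal/mol at ωB97M-V/def2-TZVP. We take the shifts one at a time. We start with this one: set against B3LYP-D3(BJ)/def2-SVP, B3LYP-D3(BJ)/6-31G(d)//B3LYP-D3(BJ)/def2-SVP moves the barrier, counted from the separated molecules, by 0.5 kcal/mol, which counts as about the same, both in electronic energy in the gas phase. Then, set against B3LYP-D3(BJ)/def2-SVP, B3LYP-D3(BJ)/def2-TZVP//B3LYP-D3(BJ)/def2-SVP raises the barrier, counted from the separated molecules, by 3.8 kcal/mol, both in electronic energy in the gas phase. With the other functional, set against B3LYP-D3(BJ)/def2-SVP, M06-2X/6-31G(d)//B3LYP-D3(BJ)/def2-SVP raises the barrier, counted from the separated molecules, by 2.8 kcal/mol, both in electronic energy in the gas phase.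

The medium is the remaining entry on our board, and we have two solvents, each in two continuum models. We begin with toluene, where going from the gas phase to a conductor-like polarizable continuum model of toluene at B3LYP-D3(BJ)/def2-SVP, in electronic energy, moves the barrier, counted from the separated molecules, by 0.8 kcal/mol, which counts as about the same. In the second model, going from the gas phase to the SMD (solvation model based on density) continuum model of toluene at B3LYP-D3(BJ)/def2-SVP, in electronic energy, moves the barrier, counted from the separated molecules, by 0.1 kcal/mol, which counts as about the same. Then acetonitrile: going from the gas phase to a conductor-like polarizable continuum model of acetonitrile at B3LYP-D3(BJ)/def2-SVP, in electronic energy, lowers the barrier, counted from the separated molecules, by 1.6 kcal/mol. In its second model, going from the gas phase to the SMD (solvation model based on density) continuum model of acetonitrile at B3LYP-D3(BJ)/def2-SVP, in electronic energy, lowers the barrier, counted from the separated molecules, by 1.5 kcal/mol.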